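`CC(C)[C@@:2](c1ccncc1)([C:4](=[O:5])[O-:7])[N+:9](=O)[O-]`

Notes for later on this step. Bonds first. C4-C2 breaks, and nothing is drawn as forming: one bond goes and no new one comes. In the drawing three further bonds change without any atom being gained or lost by the pair: O7-C4 rises to a double bond, C2-N9 rises to a double bond, and the double bond from N9 to oxygen drops to a single bond.

The reaction as drawn: `CC(C)[C@@:2](c1ccncc1)([C:4](=[O:5])[O-:7])[N+:9](=O)[O-]>>CC(C)[C:2](c1ccncc1)=[N+:9]([O-])[O-].[C:4](=[O:5])=[O:7]`.

As drawn, from left to right, this step is a loss of carbon dioxide from a nitroacetate anion.

Reading the left side atom by atom. C2 carries four groups: an isopropyl group, a pyridine ring joined through the carbon opposite the ring nitrogen, the carboxylate carbon C4, and the nitro nitrogen N9. The pyridine ring has six ring atoms, one of them nitrogen. C4 holds O5 by a double bond and O7 by a single bond, and O7 bears a formal negative charge. N9 bears a formal positive charge, with one oxygen double-bonded and one oxygen negative.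

Now the right side. C2 has three neighbours, the isopropyl group, the pyridine ring and N9, and N9 now holds two negative oxygens. C4 has left C2 and carries only O5 and O7, drawn alike. O5 is doubly bonded to C4 on both sides, so the drawing shows no change there. The net formal charge is minus one on each side, and on the right it stands on the fragment with C2, the carbon dioxide being neutral.

Two things to fix before following the path. What follows is electronic energy at B3LYP-D3(BJ)/ma-def2-SVP (with p functions on hydrogen) in a conductor-like polarizable continuum model of water, with each barrier counted from the minimum at the reactant end of the path, wherever nothing else is named; the geometries were optimised in that medium too. By bond order is meant the Wiberg bond order in the IAO basis, by charge the IAO charge.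

C4-C2 is the bond to watch. The point at 22% of the stretch of the path in which the bonds change has an electronic energy at B3LYP-D3(BJ)/ma-def2-SVP (with p functions on hydrogen) in a conductor-like polarizable continuum model of water of 8.1 kcal/mol above the minimum at the reactant end of the path, with 1.83 Å for C4-C2 (bond order 0.65).

At what point of the stretch is C4-C2 half changed? C4-C2 is half changed at 46% of the stretch of the path in which the bonds change.

Where does the transition state lie? The transition state is reached at 55% of that stretch.

How high is it? The climb comes out as an 11.4 kcal/mol barrier above the minimum at the reactant end of the path, in electronic energy at B3LYP-D3(BJ)/ma-def2-SVP (with p functions on hydrogen) in a conductor-like polarizable continuum model of water. Beside it stands a 16.2 kcal/mol barrier above the minimum at the reactant end of the path, in electronic energy at ωB97M-V/def2-TZVP//B3LYP-D3(BJ)/ma-def2-SVP (with p functions on hydrogen) in a conductor-like polarizable continuum model of water.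

Is this transition state early or late? Judged by how far the bond change has come at the transition state, 61% (under 40% early, over 60% late), the transition state is late; the per cent of the stretch says where it lies on the way, which is another measure.

Along the path the bonds change in one stage.

Back to C4-C2. The point at 94% of the stretch of the path in which the bonds change has an electronic energy at B3LYP-D3(BJ)/ma-def2-SVP (with p functions on hydrogen) in a conductor-like polarizable continuum model of water of 7.5 kcal/mol above the minimum at the reactant end of the path, with 2.57 Å for C4-C2 (bond order 0.06). The point at 94% of that stretch is not the path's end: its energy stands 5.6 kcal/mol above the minimum at the product end of the path. The calculation gives a 1.9 kcal/mol reaction energy between the minima at the two ends of the path, in electronic energy at B3LYP-D3(BJ)/ma-def2-SVP (with p functions on hydrogen) in a conductor-like polarizable continuum model of water.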